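On seeing `C[NH:7][NH:9][OH:4]` beside its products `C/[N:7]=[NH+:9]\[O-:4]` and `[H][H]`, the forecaster pictured the two hydrogens being drawn toward each other across the backbone of N7, N9 and O4. As drawn, H7 sits on N7, H4 sits on O4, and N9 links the two heavy atoms. The reacting atoms H7, N7, N9, O4 and H4 form a ring of five atoms at the transition state. N7-H7 breaks, O4-H4 breaks, and H4-H7 forms. In the drawn product N7 and N9 share a double bond, N9 carries a formal positive charge and O4 a formal negative one.

The forecaster reasoned that one hydrogen would leave in the hydride sense and the other in the proton sense. It reasoned that the lone pairs on the two nitrogens and on the oxygen should ease the reorganisation of the electrons, and that this should keep the cost under that of taking dihydrogen out of a carbon chain. Against this, the forecaster argued that two strong bonds would have to stretch in a single event. It thought that the methyl group on N7 could do only a small amount for the separated charges of the product. From these opposing considerations the forecaster inferred its value for the barrier.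

On geometry, the forecaster expected the new bond between the hydrogens to be under way at the saddle point yet still longer than in the free molecule. The bond from N7 to H7 should, in the forecaster's view, be clearly stretched beyond its resting length. The forecaster judged that both breaking bonds would be elongated to a like degree, and that the transition state should therefore lie centrally between the two ends of the path.

The discussion now turns to the optimised structures, taking the geometry before the energy. The stationary point is characterised by a single imaginary frequency of 1587i cm-1, and H4-H7 makes up 43% of the stretching of the three forming and breaking bonds in the imaginary mode. For the hydrogen pair, the saddle point has an H4-H7 distance of 1.00 Å at the transition state, to be set beside an H4-H7 distance of 0.76 Å at the product end of the path. The blind forecast of 1.02 Å for H4-H7 at the transition state came out 0.02 Å too long, which counts as a hit. The bond from nitrogen to hydrogen starts with an N7-H7 distance of 1.03 Å at the reactant end of the path and the calculation locates an N7-H7 distance of 1.54 Å at the transition state. On this length, the forecast of 1.40 Å for N7-H7 came out 0.14 Å too short, which counts as a hit. The remaining bond to hydrogen has an O4-H4 distance of 0.98 Å at the reactant end of the path and an O4-H4 distance of 1.36 Å at the transition state.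

Distances alone leave open how the electrons are shared, and for that question a convention is needed: the charges are IAO charges and the bond orders are of Wiberg's kind, in the IAO basis, at B3LYP-D3(BJ)/def2-SVP. In these terms the ring contains an H4-H7 bond order of 0.49 at the transition state, and the bond order of N7-H7 at the transition state, 0.39, and that of O4-H4, 0.42, are about the same. The two backbone bonds appear with an N9-N7 bond order of 1.34 at the transition state and an N9-O4 bond order of 1.19. The hydrogen on nitrogen is described as H7 with a charge of 0.20 e at the reactant end of the path and H7 with a charge of -0.04 e at the transition state. Its partner on oxygen is described as H4 with a charge of 0.31 e at the reactant end of the path and H4 with a charge of 0.10 e at the transition state. As to the course of the path, along the path the bonds change in one stage, and along the path N7-H7 and H4-H7 change together. Expressed as progress, the three forming and breaking bonds have made 53% of their change in bond order on average at the transition state. Regarding the position of the saddle point, the blind forecast that the transition state would be central holds: this is a central transition state.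

What remains is the energy. The convention is as follows: energies are given in electronic energy at ωB97M-V/def2-TZVP//B3LYP-D3(BJ)/def2-SVP in the gas phase, unless something else is named, and a barrier is counted from the minimum at the reactant end of the path. Between the ends of the path the computed result is a reaction energy of 18.4 kcal/mol in electronic energy between the minima at the two ends of the path at ωB97M-V/def2-TZVP//B3LYP-D3(BJ)/def2-SVP in the gas phase. The climb to the saddle point comes out as a 62.7 kcal/mol barrier in electronic energy above the minimum at the reactant end of the path at ωB97M-V/def2-TZVP//B3LYP-D3(BJ)/def2-SVP in the gas phase. For this quantity, the blind forecast of 50.0 kcal/mol for the barrier in electronic energy above the minimum at the reactant end of the path at ωB97M-V/def2-TZVP//B3LYP-D3(BJ)/def2-SVP in the gas phase came out 12.7 kcal/mol too low.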